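`C[C:1]#[CH:8].C1CC1[S:5][OH:6]>>C/[CH:1]=[CH:8]/[S@:5](C1CC1)=[O:6]`

`C[C:1]#[CH:8].FC(F)[S:5][OH:6]>>C/[CH:1]=[CH:8]/[S@@:5](C(F)F)=[O:6]`

Read from left to right, both reactions drawn here are of one class: each is a syn addition of a sulfenic acid to an alkyne over five centres, giving the vinyl sulfoxide.

Both reactions start from the same alkyne, propyne, whose C1 bears the methyl group and whose C8 is the terminal carbon. In both, the partner is a sulfenic acid in which S5 carries O6 and O6 carries H6. Two bonds form, C1-H6 and C8-S5, and one breaks, O6-H6. The C1-C8 triple bond of propyne stands as a double bond in the product, and the S5-O6 single bond becomes a double bond. The group that differs sits on S5, an atom that gains a bond: a cyclopropyl group in the cyclopropyl member, a difluoromethyl group in the difluoromethyl member. No bond within that group forms or breaks. In each product, S5 bears O6, C8 and the group, and C1 bears the former H6 and the methyl group. The cyclopropyl member gives cyclopropyl propenyl sulfoxide, the difluoromethyl member difluoromethyl propenyl sulfoxide.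

No structure is optimised anew for the other kind of energy: geometries and harmonic frequencies are those of B3LYP-D3(BJ)/def2-SVP; all barriers here come from one level, B3LYP-D3(BJ)/def2-SVP, in the gas phase; for either member a barrier is the height above the separated molecules; at 1.0 kcal/mol or less a gap counts as too close to call; a free energy here means 298.15 K and an ideal gas at 1 atm for every molecule; two freely moving molecules have become one body at the saddle point, which trades translation and rotation for vibration, and the free energy counts this trade where the electronic energy does not. In electronic energy one finds a barrier of 11.8 kcal/mol for the cyclopropyl member and of 13.0 kcal/mol for the difluoromethyl member: the cyclopropyl member has the lower barrier, by 1.2 kcal/mol. In free energy, the cyclopropyl member has a barrier of 21.7 kcal/mol and the difluoromethyl member one of 22.5 kcal/mol; with 0.8 kcal/mol between the two, the barriers are too close to call. The cyclopropyl member's barrier moves by +9.9 kcal/mol from electronic energy to free energy, the difluoromethyl member's by +9.5 kcal/mol; the gap, the difluoromethyl member's barrier less the cyclopropyl member's, goes from +1.2 kcal/mol to +0.8 kcal/mol: a move of 0.4 kcal/mol. With 274 pairs of 197 reactions of this class counted, the median size of a barrier's move is 10.3 kcal/mol, that of a gap's move 0.3 kcal/mol; 0.7 kcal/mol or less is the move of eight gaps in ten; counted over the 119 pairs whose gap is called in electronic energy: the same order in free energy in 101, the other order in none, too close to call in 18; this pair is among those counted. When a further pair of the class is taken up, the gap in electronic energy stands for the gap in free energy, give or take 0.7 kcal/mol in eight cases of ten; the barriers themselves move at least twice as far: 10.3 kcal/mol in the median against 0.3 kcal/mol; how true the harmonic treatment is lies outside these numbers. For this pair the gap's move is 0.4 kcal/mol: within the 0.7 kcal/mol that covers eight cases of ten; and the order that is called in electronic energy cannot be called in free energy.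

How often such an estimate holds was counted on some computed cases of the class; for further cases it may hold less often.

Outside that comparison, on the same geometries, the more reliable ωB97M-V/def2-TZVP gives electronic barriers of 19.0 kcal/mol for the cyclopropyl member and 18.8 kcal/mol for the difluoromethyl member. By those values the two barriers are too close to rank.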